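`CC1(C)CC(=O)[N-:2]/[N+:8]1=[CH:4]/C.[CH2:5]=[O:6]`

Look at the two partners as drawn, and start with the atoms that will react. The first partner has a five-membered ring with two neighbouring nitrogens. N2 carries the formal negative charge and is bonded to the ring's carbonyl group. N8 carries the formal positive charge, is bonded to the ring carbon with two methyl groups, and has a double bond to C4 outside the ring. What sits on C4? One methyl group and one hydrogen. The second partner is formaldehyde: C5 carries two hydrogens and has a double bond to O6.

Now write the step out: `CC1(C)CC(=O)[N-:2]/[N+:8]1=[CH:4]/C.[CH2:5]=[O:6]>>CC1(C)CC(=O)[N:2]2[N:8]1[C@@H:4](C)[CH2:5][O:6]2`

Which bonds change? C4-C5 forms, and N2-O6 forms. C4-N8 drops to a single bond, and C5-O6 drops to a single bond as well. Read the right-hand side and you find a second five-membered ring, made of N2, N8, C4, C5 and O6, which shares both nitrogens with the old ring. The formal charges are gone.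

The step drawn here, read from left to right, is a 1,3-dipolar cycloaddition of an azomethine imine to a carbonyl group. This way round is one of two ways in which these two partners could add; calculation alone does not settle which way such partners take in an experiment.

The saddle point and the minima on both sides were optimised at B3LYP-D3(BJ)/def2-SVP in the gas phase. Three other levels were then applied as single points on those structures. What does each of them do to the barrier, and in which direction? How high is the barrier at each level? And what becomes of the reaction energy? For all that comes now, energies are given in electronic energy at B3LYP-D3(BJ)/def2-SVP in the gas phase and a barrier is counted from the separated molecules, unless something else is named.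

Take the shifts before the barriers. For the first of the three levels, with B3LYP-D3(BJ)/def2-SVP as the reference, M06-2X/def2-TZVP//B3LYP-D3(BJ)/def2-SVP gives a barrier, counted from the separated molecules, that is 7.1 kcal/mol higher, in electronic energy in the gas phase. The second has the same basis set as the first, and there with B3LYP-D3(BJ)/def2-SVP as the reference, ωB97M-V/def2-TZVP//B3LYP-D3(BJ)/def2-SVP gives a barrier, counted from the separated molecules, that is 4.8 kcal/mol higher, in electronic energy in the gas phase. The third brings a different basis set as well, and here with B3LYP-D3(BJ)/def2-SVP as the reference, ωB97X-D/6-311+G(d,p)//B3LYP-D3(BJ)/def2-SVP gives a barrier, counted from the separated molecules, that is 3.9 kcal/mol higher, in electronic energy in the gas phase.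

Now the barriers themselves, in the same order, opening with the level of the geometry. The saddle point of this step has an 11.0 kcal/mol barrier at B3LYP-D3(BJ)/def2-SVP in the gas phase, in electronic energy, above the separated molecules. The same structure carries an 18.1 kcal/mol barrier at M06-2X/def2-TZVP//B3LYP-D3(BJ)/def2-SVP in the gas phase, in electronic energy, above the separated molecules. Next in the row stands a 15.8 kcal/mol barrier at ωB97M-V/def2-TZVP//B3LYP-D3(BJ)/def2-SVP in the gas phase, in electronic energy, above the separated molecules. The row closes with a 14.9 kcal/mol barrier at ωB97X-D/6-311+G(d,p)//B3LYP-D3(BJ)/def2-SVP in the gas phase, in electronic energy, above the separated molecules.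

What about the fused product, set against the two partners? The step comes out with a 4.4 kcal/mol reaction energy at B3LYP-D3(BJ)/def2-SVP in the gas phase, in electronic energy, between the separate, relaxed molecules of the two sides. Beside it stands a 3.1 kcal/mol reaction energy at M06-2X/def2-TZVP//B3LYP-D3(BJ)/def2-SVP in the gas phase, in electronic energy, between the separate, relaxed molecules of the two sides. Then you have a -0.1 kcal/mol reaction energy at ωB97M-V/def2-TZVP//B3LYP-D3(BJ)/def2-SVP in the gas phase, in electronic energy, between the separate, relaxed molecules of the two sides. Finally, the calculation has a 3.5 kcal/mol reaction energy at ωB97X-D/6-311+G(d,p)//B3LYP-D3(BJ)/def2-SVP in the gas phase, in electronic energy, between the separate, relaxed molecules of the two sides.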